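Start with what sits on the reacting atoms. In `CO[c:8]1[cH:9][cH:5]c(=O)o[cH:7]1` the ring carbon C7 is bonded to the ring oxygen and stands next to C8, the carbon that carries the methoxy group. At the other reacting position of the ring, C5 is bonded to the ring carbonyl carbon and stands next to C9, which carries a hydrogen. In `c1csc([C:1]#[CH:3])c1` the alkyne carbon C1 carries the thiophene ring, and the alkyne carbon C3 carries a hydrogen. The product as drawn is `CO[C:8]1=[CH:9][C@H:5]2C(=O)O[C@@H:7]1[CH:3]=[C:1]2c1cccs1`.

As drawn, from left to right, this step is a Diels-Alder reaction of a 2-pyrone with an alkyne.

Reading across the drawing, two bonds form: C5-C1 and C7-C3. C5 and C7 are each joined to four atoms in the product, and the ring oxygen and the carbonyl carbon remain as a bridge between them. C9-C8 rises to a double bond. C5-C9 drops to a single bond, and so does C8-C7. C1-C3 is drawn triple on the left and double on the right. The methoxy group stays on C8 and the thiophene ring stays on C1. The carbons that meet are unlike as drawn: C7 has the ring oxygen beside it and C5 the carbonyl carbon, while C1 has the thiophene ring and C3 a hydrogen.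

Throughout, bond orders are Wiberg bond orders in the IAO basis. For the energies, barriers are counted from the complex of the two partners; unless something else is named they are given in electronic energy, in the gas phase, at B3LYP-D3(BJ)/def2-SVP.

Where on the path does the transition state lie? The transition state comes at 21% of the stretch of the path in which the bonds change. Look at C5-C1 and C7-C3 there. At 21% of the stretch of the path in which the bonds change the electronic energy at B3LYP-D3(BJ)/def2-SVP in the gas phase is 21.9 kcal/mol above the complex of the two partners, with C5-C1 at 3.09 Å (bond order 0.11), C7-C3 at 1.92 Å (0.49).

How high is the climb? It comes out as a barrier in electronic energy above the complex of the two partners at B3LYP-D3(BJ)/def2-SVP in the gas phase that comes to 21.9 kcal/mol. Beside it stands a barrier in electronic energy above the complex of the two partners at ωB97M-V/def2-TZVP//B3LYP-D3(BJ)/def2-SVP in the gas phase that comes to 29.0 kcal/mol.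

Do C7-C3 and C5-C1 change together, or one after the other? Along the path C7-C3 changes before C5-C1. Which of the two has come further at the transition state? C7-C3 is further along than C5-C1 at the transition state. How far have the bond changes come there on average? Judged by how far the bond changes have come at the transition state, 30% on average (under 40% early, over 60% late), the transition state is early; the per cent of the stretch says where it lies on the way, which is another measure. As for the shape of the path, the path runs in two stages through a single transition state, with no minimum between them.

Now look again at C5 and C1, and at C7 and C3. At 98% of the stretch of the path in which the bonds change the electronic energy at B3LYP-D3(BJ)/def2-SVP in the gas phase is 16.9 kcal/mol below the complex of the two partners, with C5-C1 at 1.64 Å (bond order 0.88), C7-C3 at 1.53 Å (0.98). The point at 98% of that stretch is not the path's end: its energy stands 18.3 kcal/mol above the minimum at the product end of the path. For the step the calculation gives a reaction energy in electronic energy between the minima at the two ends of the path at B3LYP-D3(BJ)/def2-SVP in the gas phase that comes to -35.2 kcal/mol.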